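What sits on the reacting atoms? In `FC(F)[C:8]#[N+:9][S-:2]` the carbon C8 carries a difluoromethyl group and is joined to N9, and S2 stands bare at the far end of the chain. In `C[C:4](C)=[CH:6]c1ccoc1` the double bond runs between C4, which carries two methyl groups, and C6, which carries one hydrogen and a furan ring. The alkene has two distinct ends and the chain has two distinct ends as well: two pairings are open.

What has to change on each? On the methyl-bearing carbon at sulfur path, C8-C6 forms and S2-C4 forms, as in `FC(F)[C:8]#[N+:9][S-:2].C[C:4](C)=[CH:6]c1ccoc1>>C[C:4]1(C)[S:2][N:9]=[C:8](C(F)F)[C@H:6]1c1ccoc1`. On the methyl-bearing carbon at carbon path, C8-C4 forms and S2-C6 forms, as in `FC(F)[C:8]#[N+:9][S-:2].C[C:4](C)=[CH:6]c1ccoc1>>C[C:4]1(C)[C:8](C(F)F)=[N:9][S:2][C@H:6]1c1ccoc1`. In both, C8-N9 goes from a triple to a double bond as drawn, and the bond between C4 and C6 drops to a single bond. Each product, `CC1(C)SN=C(C(F)F)[C@H]1c1ccoc1` and `CC1(C)C(C(F)F)=NS[C@H]1c1ccoc1`, is drawn as a five-membered ring of sulfur, nitrogen and three carbons.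

What would the structures alone lead one to think? The forecaster reasoned that the bond to C8 would be the tight one at the transition state and the bond to sulfur the long one. It reasoned that closing C8 onto C4 would push the two methyl groups against the difluoromethyl group. The forecaster expected that C4 would be accommodated at the sulfur end. It thought that positive character would gather on the alkene carbon waiting for sulfur, and that C4 would carry it better than C6. The forecaster expected that the methyl-bearing carbon at sulfur path would have the lower barrier. The forecaster judged that the gap would be clear but moderate.

Barriers are counted from the separated molecules; unless something else is named they are given in electronic energy, in the gas phase, at ωB97M-V/def2-TZVP//B3LYP-D3(BJ)/def2-SVP. On the direction of the gap, the blind forecast that the methyl-bearing carbon at sulfur path would have the lower barrier holds: the barrier in electronic energy above the separated molecules at ωB97M-V/def2-TZVP//B3LYP-D3(BJ)/def2-SVP in the gas phase on the methyl-bearing carbon at carbon path, 9.2 kcal/mol, is higher than that on the methyl-bearing carbon at sulfur path, 7.4 kcal/mol. The blind forecast of 4.0 kcal/mol for the gap by which the methyl-bearing carbon at sulfur path would lie below the other, both barriers taken in electronic energy above the separated molecules at ωB97M-V/def2-TZVP//B3LYP-D3(BJ)/def2-SVP in the gas phase, came out 2.2 kcal/mol too large.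

What does the calculation then say of the pair? The methyl-bearing carbon at sulfur path is favoured over the methyl-bearing carbon at carbon path, of the paths computed. Put as a gap, the barrier in electronic energy above the separated molecules at ωB97M-V/def2-TZVP//B3LYP-D3(BJ)/def2-SVP in the gas phase of the methyl-bearing carbon at carbon path lies 1.8 kcal/mol above that of the methyl-bearing carbon at sulfur path. How firm is that verdict? Some of the levels tried name the other path. At the level of the geometries, the barrier in electronic energy above the separated molecules at B3LYP-D3(BJ)/def2-SVP in the gas phase on the methyl-bearing carbon at sulfur path, 2.2 kcal/mol, and that on the methyl-bearing carbon at carbon path, 1.4 kcal/mol, are about the same.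

Do the two products differ in energy? The reaction energy in electronic energy between the separate, relaxed molecules of the two sides at ωB97M-V/def2-TZVP//B3LYP-D3(BJ)/def2-SVP in the gas phase on the methyl-bearing carbon at sulfur path, -59.7 kcal/mol, and that on the methyl-bearing carbon at carbon path, -59.2 kcal/mol, are about the same.

What do the transition states look like? The bond orders are of Wiberg's kind, in the IAO basis and the charges are IAO charges, at B3LYP-D3(BJ)/def2-SVP. Here C8-C6 has covered 31% of the way to its product bond order at the transition state of the methyl-bearing carbon at sulfur path, and S2-C4 has covered 25% of the way to its product bond order. On the other path, C8-C4 has covered 29% of the way to its product bond order at the transition state of the methyl-bearing carbon at carbon path, and S2-C6 has covered 19% of the way to its product bond order. The transition state is early in both paths.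

Where does the charge sit at these two points? The alkene carbons come first, and the calculation has C4 with a charge of 0.07 e at the transition state of the methyl-bearing carbon at sulfur path and C6 with a charge of -0.17 e. The other path has C4 with a charge of 0.02 e at the transition state of the methyl-bearing carbon at carbon path and C6 with a charge of -0.12 e. At the sulfur terminus, the charge on S2 at the transition state of the methyl-bearing carbon at sulfur path, 0.01 e, and that at the transition state of the methyl-bearing carbon at carbon path, 0.02 e, are about the same. At the carbon terminus, the charge on C8 at the transition state of the methyl-bearing carbon at sulfur path, 0.07 e, is more positive than that at the transition state of the methyl-bearing carbon at carbon path, 0.03 e.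

Does the charge on C8 at the transition state go along with the barrier in this pair?

In this pair the lower barrier in electronic energy above the separated molecules at ωB97M-V/def2-TZVP//B3LYP-D3(BJ)/def2-SVP in the gas phase goes with the more positive charge on C8 at the transition state.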